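Study note, groups at the reacting atoms read straight off the drawing: `CCC(=O)/[CH:9]=[CH:5]/[CH2:2][N+:1](C)(C)[O-:6]>>CCC(=O)[C@H:9]([CH:5]=[CH2:2])[O:6][N:1](C)C`. As drawn, from left to right, this step is a [2,3]-Meisenheimer rearrangement of an allylic amine oxide.

Start at C9: it is an alkene carbon with one hydrogen, and it carries the ketone carbonyl, whose other side is an ethyl group. C5 is the other alkene carbon, also with one hydrogen, and the C9-C5 double bond is drawn trans. C5 holds the methylene carbon C2. C2 is bonded to N1, a quaternary nitrogen that also bears two methyl groups and O6. N1 carries a formal positive charge and O6 a formal negative charge, so the reactant is one neutral molecule with both charges on neighbouring atoms. The ethyl group, the carbonyl and the two methyl groups stand outside the bond changes.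

Now the chain: O6, N1, C2, C5, C9, five atoms in a row, with O6 and C9 at its two ends. The C9-O6 bond forms between those ends. The C2-N1 bond breaks. The C5-C2 bond rises to a double bond, and the C9-C5 bond drops to a single bond. The nitrogen-oxygen bond stays in place.

The product is `[CH2:2]=[CH:5][C@H:9]([O:6][N:1](C)C)C(=O)CC`. What is new in it: C9 is a stereocentre bearing hydrogen, O6, the ketone carbonyl and C5; C2 is a terminal methylene end of a vinyl group; N1 is a neutral nitrogen, and neither it nor O6 has a formal charge.

In this class one molecule passes through the saddle point; level, geometries and harmonic frequencies: B3LYP-D3(BJ)/def2-SVP, gas phase; both barriers count from the reactant at its lowest located minimum. The energy that vibrations keep at absolute zero, the zero-point energy, differs between starting point and saddle point: that difference is added. A correction of -1.5 kcal/mol leads from 7.9 kcal/mol in electronic energy to 6.4 kcal/mol with zero-point energy. 33 reactions of the class are counted: their median correction is -1.5 kcal/mol, and four of five run from -1.7 kcal/mol to -0.9 kcal/mol. For a further reaction of the class: its electronic barrier less 1.5 kcal/mol, margin 0.6 kcal/mol: enough in at least four of five counted reactions. 7.9 kcal/mol less 1.5 kcal/mol leaves 6.4 kcal/mol; computed: 6.4 kcal/mol; the gap, 0.0 kcal/mol, lies inside the margin. This step's electronic barrier is better taken from ωB97M-V/def2-TZVP, which on the same geometries gives 19.6 kcal/mol.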